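`[RhH2+:1]<-1<-2(<-[CH2:6]=[CH:7]1[C@@H](/C=C/c1ccc(O)cc1)c1ccc(cc1)O)(<-[OH:3]C)<-[P:4](c1ccccc1)(c1ccccc1)CC[P:5]2(c1ccccc1)c1ccccc1`

Both sides of this step keep the same frame: the ethane bridge joins P4 and P5, each phosphorus atom holds its phenyl rings, O3 carries its methyl group, the unnamed hydride stays on Rh1, and the carbon beside C7 keeps its hydroxyphenyl ring and its alkenyl arm. Here is the step: `[RhH2+:1]<-1<-2(<-[CH2:6]=[CH:7]1[C@@H](/C=C/c1ccc(O)cc1)c1ccc(cc1)O)(<-[OH:3]C)<-[P:4](c1ccccc1)(c1ccccc1)CC[P:5]2(c1ccccc1)c1ccccc1>>[RhH+:1]<-1([C@H:7]([C@H](c2ccc(O)cc2)/C=C/c2ccc(O)cc2)[CH3:6])(<-[P:4](c2ccccc2)(CC[P:5]1(c1ccccc1)c1ccccc1)c1ccccc1)<-[OH:3]C`. What happens here is a hydride shift from a cationic rhodium dihydride to the end carbon of a bound alkene. Reading the start, we find on Rh1 the atoms H1, P4, P5 and O3, along with the side-on pair C6 and C7, where C6 is the end carbon and C7 the inner one carrying the branched group. The ligands of Rh1 at the start include bis(diphenylphosphino)ethane and methanol. OrbMol v2 (a neural network potential) yielded both energies and geometries. The system is a singly charged cation, computed without a counterion. The alkene starts lined up with the bond from Rh1 to H1, so no turn is in the barrier.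

The forecaster worked blind, with the drawing, the kind of step and a note on the starting form, and no number. It took the metal for an electron-poor cation that held the alkene loosely, with H1 already aligned, and reasoned that a strongly polarised, weakened metal-hydrogen bond would hand over its hydride with little reorganisation, for a small barrier. It saw two things raising that barrier slightly: the metal stayed on the internal C7, whose branched group had to press against the phenyl rings on P4 and P5, and the loose alkene gave up its stabilisation early. It judged the step downhill, as a strong carbon-hydrogen bond and a metal-carbon bond replaced a metal-hydrogen bond and a weak alkene hold. It trimmed that gain, reckoning the end form unsaturated, only partly relieved by an agostic contact from C6 or an aryl contact, and still strained at C7. With a low barrier and a downhill step it placed the saddle point early, with Rh1-H1 stretched only modestly.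

OrbMol v2 imitates ωB97M-V/def2-TZVPD, and a small network taught at this level on like steps corrected its electronic energies. We take the heights first. Barriers count from the starting form, in gas-phase electronic energy. We read a barrier that comes to 3.9 kcal/mol. The barrier comes from one initial conformer. The forecast of 6.0 kcal/mol for the barrier ended up 2.1 kcal/mol too high. Zero-point energy is left out of the electronic energies, and a hydrogen moves in this step. The end lies 2.7 kcal/mol below the start, and the computation finds a barrier of 6.6 kcal/mol for the way back. On the end minus the start the forecaster said -12.0 kcal/mol, which is 9.3 kcal/mol too low.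

Now we follow the atom in flight. C6-H1 forms, and Rh1-H1 and Rh1-C6 pass into an agostic contact. Before the step Rh1-H1 is 1.58 Å, at the saddle point 1.61 Å, after the step 1.84 Å. The forecast of 1.66 Å for Rh1-H1 in the transition structure turned out 0.05 Å too long. Then we look at the carbon it reaches. Rh1-C6 measures 2.24 Å at the saddle, against 2.28 Å before the step and 2.32 Å after the step. After the step C6-H1 measures 1.18 Å. The saddle-point length of C6-H1 is left out, as the method fixes it less well. The drawing of the end form puts Rh1 on C7, with C6 as a methyl group carrying the former H1. At the end H1 and C6 are held by Rh1 in an agostic contact that is not drawn. C7-C6 measures 1.42 Å in the transition structure, against 1.37 Å before the step and 1.50 Å after the step. At the transition state Rh1-C7 is 2.17 Å, after the step 2.07 Å. We walk round the rest of the metal. Rh1-P4 runs from 2.38 Å through 2.35 Å at the saddle point to 2.25 Å. Rh1-P5 passes from 2.26 Å through 2.31 Å in the transition state to 2.36 Å. Before the step Rh1-O3 is 2.37 Å, at the saddle point 2.30 Å, after the step 2.30 Å. We finish with what lies outside this calculation. Forms with the ligands rearranged were not computed. Just this one step of the cycle was calculated.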